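Let us put `C/[CH:8]=[C:9](N)/[C:7](O)=[CH:5]\C` on the board and read what hangs on the reacting carbons. C8 and C5 are the two ends of the chain of four; each bears one hydrogen and one methyl group. C9 and C7 are the inner pair; C9 bears the amino group and C7 the hydroxy group. The product is `C[CH:8]1[C:9](N)=[C:7](O)[CH:5]1C`, a ring of four carbons.

As drawn, four bonds change. C5-C8 forms and closes the ring. C7-C5 drops to a single bond. C9-C8 drops to a single bond. C7-C9 rises to a double bond. The reacting atoms form a ring of four atoms at the transition state.

What would one expect from the drawings alone? The forecaster reasoned that the two ends would twist in the same sense while they come closer. It thought that no stable intermediate and no charge separation would open a second route, so it expected one continuous stage through one transition state. The forecaster argued that the small ring would cost energy against the conjugated open chain. It therefore expected a transition state that looks like the ring, a late one. The forecaster held that the amino and hydroxy groups would do little from the inner carbons, and that the methyl groups might add slightly to the cost. It reasoned that the reverse opening should already demand a good deal, and that the closure would have to pay the ring's cost on top.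

Now we walk the path, and two conventions go on the board. For the energies, barriers are counted from the minimum at the reactant end of the path; unless something else is named they are given in electronic energy, in the gas phase, at B3LYP-D3(BJ)/def2-SVP. For the bonds, bond orders are Wiberg bond orders in the IAO basis.

We keep our eyes on the two methyl-bearing ends and the gap between them. The calculation gives the opening position: at 1% of the stretch of the path in which the bonds change the electronic energy at B3LYP-D3(BJ)/def2-SVP in the gas phase is 18.6 kcal/mol above the minimum at the reactant end of the path, with C5-C8 at 2.73 Å (bond order 0.11).

Where does the summit lie? In the calculation, the transition state comes at 61% of the stretch of the path in which the bonds change. On its position: the blind forecast that the transition state would be late does not hold: judged by how far the bond changes have come, the transition state is central.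

How high is it? The calculation gives a barrier of 43.0 kcal/mol in electronic energy above the minimum at the reactant end of the path at B3LYP-D3(BJ)/def2-SVP in the gas phase. On the same geometries it gives a barrier of 43.6 kcal/mol in electronic energy above the minimum at the reactant end of the path at ωB97M-V/def2-TZVP//B3LYP-D3(BJ)/def2-SVP in the gas phase. On the height: the blind forecast of 43.0 kcal/mol for the barrier in electronic energy above the minimum at the reactant end of the path at B3LYP-D3(BJ)/def2-SVP in the gas phase came out exactly right, which counts as a hit.

Past the summit we look again at the same pair of carbons. The calculation shows that at 76% of the stretch of the path in which the bonds change the electronic energy at B3LYP-D3(BJ)/def2-SVP in the gas phase is 39.2 kcal/mol above the minimum at the reactant end of the path, with C5-C8 at 2.02 Å (bond order 0.75).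

That leaves the shape of the whole path, and here the blind forecast that the path would run in one stage holds: the path has a single stage.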